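On seeing the two structures, the forecaster thought of a swap of two oxygen groups between neighbouring carbons. The reactant is `C[C@H](OO)[C@H](N)O` and the product is `C[C@@H](O)[C@@H](N)OO`. With labels on the reacting atoms the step is `C[C@H:1]([O:4]O)[C@H:6](N)[OH:8]>>C[C@@H:1]([OH:8])[C@@H:6](N)[O:4]O`. In the reactant C1 carries a methyl group and the hydroperoxy group through O4. C6 carries the amino group and the hydroxyl group through O8. In the product the two oxygen groups have changed places. C6-O8 breaks and C1-O4 breaks. C6-O4 forms and C1-O8 forms. The four reacting atoms make up a four-membered ring at the saddle point.

The forecaster pictured both oxygens bridging both carbons at once in that small ring. It reasoned that such a double shift on saturated carbons should cost a great deal of energy. The forecaster expected the amino group on C6 to ease the loosening at that carbon somewhat, and it expected weaker help from the methyl group on C1. In the forecaster's view these substituents would change the cost only slightly.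

On the look of the transition state, the forecaster judged the two sides to be close in energy. It concluded that the transition state should therefore be central. The forecaster expected both new bonds to be partly made at similar lengths. It thought that the new bond from C6 to O4 would be marginally the longer one because the hydroperoxy group would be the slower of the two to arrive.

Now to what the calculation gives, geometry to begin with. The saddle point shows lengths of 2.05 Å for C6-O8 and 2.02 Å for C1-O4 and 2.24 Å for C6-O4 and 1.90 Å for C1-O8 at the transition state. On the two new bonds: C6-O4 at the transition state, 2.24 Å, is longer than C1-O8, 1.90 Å.

Distances alone say little about how much bonding is there, and a second yardstick helps. For that yardstick, charges are IAO charges and bond orders are Wiberg bond orders in the IAO basis, at B3LYP-D3(BJ)/def2-SVP on the data set's geometries. The two old bonds come next: C6-O8 has made 73% of its change in bond order at the transition state, and C1-O4 has made 66% of its change in bond order. For the two new bonds, C1-O8 has made 42% of its change in bond order, and C6-O4 has made 14% of its change in bond order. Around C6 the calculation finds that at the transition state, C6-O8 is further along than C6-O4. Around C1 it finds that at the transition state, C1-O8 is less advanced than C1-O4. Over the whole ring, the four forming and breaking bonds have made 49% of their change in bond order on average at the transition state. The charges the calculation gives on the two oxygens are -0.45 e on O4 and -0.67 e on O8. On the two carbons it gives 0.19 e on C6 and 0.11 e on C1.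

The remaining question is how high the saddle point stands. A word on convention: what follows is electronic energy at B3LYP-D3/TZVP in the gas phase wherever nothing else is named, with each barrier counted from the reactant as the data set optimised it on its own. The RGD1 data set gives the energies, at B3LYP-D3/TZVP; ours, on the set's geometries, are the bond orders and charges, at B3LYP-D3(BJ)/def2-SVP; the set assigned the saddle point to this reaction with a trained classifier, and it reports no path followed from it at a DFT level. The data set lists this step in the opposite direction: the side told here as the reactant is the one that it lists as the product, and the barrier told here is counted from the data set's own energies of the saddle point and of that side. For the swap as told here the calculation gives a barrier in electronic energy at B3LYP-D3/TZVP in the gas phase (above the reactant as the data set optimised it on its own) that comes to 63.4 kcal/mol. Between the two sides it gives a reaction energy in electronic energy at B3LYP-D3/TZVP in the gas phase (between the molecules of the two sides, each as the data set optimised it on its own) that comes to -0.3 kcal/mol. For the way back it gives a reverse barrier of 63.7 kcal/mol in electronic energy at B3LYP-D3/TZVP in the gas phase (above the product as the data set optimised it on its own).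

That leaves the verdicts, item by item. On the barrier: the blind forecast of 52.0 kcal/mol for the barrier in electronic energy at B3LYP-D3/TZVP in the gas phase (above the reactant as the data set optimised it on its own) came out 11.4 kcal/mol too low. On the position of the transition state: the blind forecast that the transition state would be central holds: this is a central transition state. On the new bond at C6: the blind forecast of 1.98 Å for C6-O4 at the transition state came out 0.26 Å too short. On the new bond at C1: the forecast of 1.95 Å for C1-O8 came out 0.05 Å too long, which counts as a hit.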